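The question is how high the barriers are on the four paths by which `C=C/C=C/SC` adds across the carbonyl group of `O=Cc1cccc(F)c1`, and what goes along with the barrier.

The answer starts from the drawing, `CS/[CH:3]=[CH:6]/[CH:8]=[CH2:7].Fc1cccc([CH:9]=[O:4])c1>>CS[C@@H:3]1[CH:6]=[CH:8][CH2:7][C@H:9](c2cccc(F)c2)[O:4]1`. The methylthio group sits on C3, one end of the diene chain C3, C6, C8, C7, and the other end, C7, is a methylene end. In the other molecule C9 carries one hydrogen and a phenyl ring with a fluorine on it, and O4 is double-bonded to C9.

The two ends of the diene can meet the two carbonyl atoms in two ways. On the meta paths C7-C9 and C3-O4 are the new bonds: the endo meta path ends in `CS[C@@H:3]1[CH:6]=[CH:8][CH2:7][C@H:9](c2cccc(F)c2)[O:4]1`, the exo meta path in `CS[C@H:3]1[CH:6]=[CH:8][CH2:7][C@H:9](c2cccc(F)c2)[O:4]1`. There C3 bears both the sulfur and the ring oxygen. On the ortho paths C3-C9 and C7-O4 are the new bonds: the endo ortho path ends in `CS[C@H:3]1[CH:6]=[CH:8][CH2:7][O:4][C@H:9]1c1cccc(F)c1`, the exo ortho path in `CS[C@@H:3]1[CH:6]=[CH:8][CH2:7][O:4][C@H:9]1c1cccc(F)c1`. There the methylthio group and the aryl ring stand on adjacent carbons, C3 and C9. Within each connectivity the bonds are the same, and the paths go by the names endo and exo. Either way a ring of six atoms closes, C6-C8 rises to a double bond, and C3-C6, C7-C8 and C9-O4 drop to single bonds.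

What would one expect from these structures? One would expect the sulfur lone pair to make the diene the electron-rich partner. The forecaster reasoned that the filled diene orbital would have its largest coefficient on C7 and that the empty carbonyl orbital would be concentrated on C9. It reasoned that matching large with large should join C7 to C9 and O4 to C3. The forecaster expected that the ortho paths would lie clearly higher. The forecaster reasoned that the endo arrangement would let the aryl pi system interact with the developing diene orbitals. The forecaster expected that endo would be favoured over exo for both connectivities. The barriers should then rise from endo meta through exo meta and endo ortho to exo ortho.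

Now the barriers: unless something else is named, an energy here is an electronic energy at ωB97M-V/def2-TZVP on geometries from B3LYP-D3(BJ)/def2-SVP in the gas phase and a barrier is counted from the separated molecules. The blind forecast that the barriers would rise in the order the endo meta path, the exo meta path, the endo ortho path and the exo ortho path holds: in rising order of the barrier in electronic energy above the separated molecules at ωB97M-V/def2-TZVP//B3LYP-D3(BJ)/def2-SVP in the gas phase: the endo meta path, 19.6 kcal/mol; the exo meta path, 22.1 kcal/mol; the endo ortho path, 24.2 kcal/mol; the exo ortho path, 25.9 kcal/mol.

For the two paths with the meta connectivity, the endo meta path is favoured over the exo meta path, of the paths computed. In figures, the barrier in electronic energy above the separated molecules at ωB97M-V/def2-TZVP//B3LYP-D3(BJ)/def2-SVP in the gas phase of the endo meta path lies 2.5 kcal/mol below that of the exo meta path. Set beside the endo ortho path, the barrier in electronic energy above the separated molecules at ωB97M-V/def2-TZVP//B3LYP-D3(BJ)/def2-SVP in the gas phase of the endo meta path lies 4.6 kcal/mol below that of the endo ortho path. Set beside the exo ortho path, the barrier in electronic energy above the separated molecules at ωB97M-V/def2-TZVP//B3LYP-D3(BJ)/def2-SVP in the gas phase of the endo meta path lies 6.3 kcal/mol below that of the exo ortho path. Across the four paths the calculation finds a range of 6.3 kcal/mol between the lowest and the highest value of the barrier in electronic energy above the separated molecules at ωB97M-V/def2-TZVP//B3LYP-D3(BJ)/def2-SVP in the gas phase in the series.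

Now the products. In rising order of the reaction energy in electronic energy between the separate, relaxed molecules of the two sides at ωB97M-V/def2-TZVP//B3LYP-D3(BJ)/def2-SVP in the gas phase: the exo meta path, -27.4 kcal/mol; the endo meta path, -25.0 kcal/mol; the endo ortho path, -23.9 kcal/mol; the exo ortho path, -22.7 kcal/mol. Does the reaction energy go along with the barrier here? Among the four paths, in five of the six pairs that differ in both, the lower barrier in electronic energy above the separated molecules at ωB97M-V/def2-TZVP//B3LYP-D3(BJ)/def2-SVP in the gas phase goes with the lower reaction energy between the separate, relaxed molecules of the two sides, in the other one with the higher.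

The transition states come next. For them, the bond orders are of Wiberg's kind, in the IAO basis and the charges are IAO charges, at B3LYP-D3(BJ)/def2-SVP. In each of them the reacting atoms form a ring of six atoms, and the transition state is central in all four paths. The optimised structures of the meta pair have C7-C9 at 1.93 Å and C3-O4 at 2.15 Å at the transition state of the endo meta path and C7-C9 at 1.99 Å and C3-O4 at 2.07 Å at the transition state of the exo meta path. Here at the transition state of the endo meta path, C3-O4 is less advanced than C7-C9, and at the transition state of the exo meta path, C3-O4 is less advanced than C7-C9. The ortho pair has C3-C9 at 2.31 Å and C7-O4 at 1.79 Å at the transition state of the endo ortho path and C3-C9 at 2.23 Å and C7-O4 at 1.83 Å at the transition state of the exo ortho path. C7-O4 is further along than C3-C9 at the transition state of the endo ortho path.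

Then the carbonyl atoms, C9 and O4. The calculation assigns them a charge of 0.16 e on C9 at the transition state of the endo meta path and a charge of -0.51 e on O4. Next come a charge of 0.15 e on C9 at the transition state of the exo meta path and a charge of -0.49 e on O4. The ortho pair has a charge of 0.12 e on C9 at the transition state of the endo ortho path and a charge of -0.38 e on O4, then a charge of 0.13 e on C9 at the transition state of the exo ortho path and a charge of -0.41 e on O4.

Does the charge on O4 at the transition state go along with the barrier? Among the four paths, in four of the five pairs that differ in both, the lower barrier in electronic energy above the separated molecules at ωB97M-V/def2-TZVP//B3LYP-D3(BJ)/def2-SVP in the gas phase goes with the more negative charge on O4 at the transition state, in the other one with the less negative; in one further pair the barrier differs though that charge does not. Does the charge on C9 at the transition state go along with the barrier? Among the four paths, in every pair that differs in both, the lower barrier in electronic energy above the separated molecules at ωB97M-V/def2-TZVP//B3LYP-D3(BJ)/def2-SVP in the gas phase goes with the more positive charge on C9 at the transition state; in three further pairs the barrier differs though that charge does not.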